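`CS[C:1]([O:6][CH2:5][C:4](c1ccc([N+](=O)[O-])cc1)=[CH2:2])=[S:7]>>CS[C:1](=[O:6])[S:7][CH2:2][C:4](c1ccc([N+](=O)[O-])cc1)=[CH2:5]`

`COC[C:4](=[CH2:2])[CH2:5][O:6][C:1](SC)=[S:7]>>COC[C:4]([CH2:2][S:7][C:1](SC)=[O:6])=[CH2:5]`

As drawn, from left to right, either reaction is a [3,3] rearrangement of an O-allylic thiono compound to the S-allylic thiolo compound, drawn as one step.

Both reactions share one reacting skeleton. The carbon C1 carries a methylthio group, a doubly bonded sulfur S7 and a singly bonded oxygen O6. From O6 the chain runs through the methylene carbon C5 to C4, and C4 is double-bonded to the terminal methylene carbon C2. The atoms S7, C1, O6, C5, C4 and C2 are thus linked in an open chain with S7 and C2 at its ends. At the transition state the reacting atoms form a ring of six atoms, chair in shape. S7-C2 forms and O6-C5 breaks in the same step. C1-O6 rises to a double bond, S7-C1 drops to a single bond, C5-C4 rises to a double bond and C4-C2 drops to a single bond. The one group that is changed sits on C4. Neither the bond that forms nor the bond that breaks ends on C4, and C4 is the direct neighbour of C2, which gains a bond, and of C5, which loses one. In the 4-nitrophenyl member, C4 carries a benzene ring joined directly to it, with a nitro group para to that link. In the methoxymethyl member, C4 carries a methylene group bound to a methoxy oxygen. In each product, C1 bears a doubly bonded O6, the methylthio group and S7, and S7 is joined through C2 to C4, which is double-bonded to the terminal methylene carbon C5.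

Electronic energy and the gas phase hold for every barrier here; gaps of 1.0 kcal/mol or less are left uncalled; the two barriers have one kind of zero: the reactant at its lowest located minimum; both levels are asked on one set of geometries, optimised at B3LYP-D3(BJ)/def2-SVP.

For the 4-nitrophenyl member the barrier at B3LYP-D3(BJ)/def2-SVP is 24.5 kcal/mol, for the methoxymethyl member it is 26.2 kcal/mol: the 4-nitrophenyl member has the lower one, by 1.7 kcal/mol.

The 4-nitrophenyl member comes to a barrier of 28.9 kcal/mol at ωB97M-V/def2-TZVP, the methoxymethyl member to one of 30.1 kcal/mol, a gap of 1.2 kcal/mol with the 4-nitrophenyl member as the lower.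

Going from B3LYP-D3(BJ)/def2-SVP to ωB97M-V/def2-TZVP, the barrier of the 4-nitrophenyl member moves by +4.4 kcal/mol, that of the methoxymethyl member by +3.9 kcal/mol; the methoxymethyl member's barrier less the 4-nitrophenyl member's makes a gap of +1.7 kcal/mol before the change and of +1.2 kcal/mol after, a move of 0.5 kcal/mol.

Across 143 counted pairs of 121 reactions in this class, a gap moves by 0.4 kcal/mol in the median where a barrier moves by 5.1 kcal/mol (sizes alone), and by 0.8 kcal/mol or less in eight pairs of ten; 79 of the pairs have a gap that is called at B3LYP-D3(BJ)/def2-SVP: at ωB97M-V/def2-TZVP the order is kept in 68 of these, turned round in none and too close to call in 11; this pair is one of those counted.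

With a further pair of the class in view, the gap at ωB97M-V/def2-TZVP is usually found within 0.8 kcal/mol of the gap at B3LYP-D3(BJ)/def2-SVP; the barriers themselves move at least twice as far: 5.1 kcal/mol in the median against 0.4 kcal/mol; the 0.8 kcal/mol comes from the spread of the gaps' moves and holds nothing of the error of either level.

This pair's own move of the gap, 0.5 kcal/mol, lies within the 0.8 kcal/mol of eight in ten; the 4-nitrophenyl member has the lower barrier at B3LYP-D3(BJ)/def2-SVP and at ωB97M-V/def2-TZVP alike: the order holds.

How often such an estimate holds was counted on some computed cases of the class; for further cases it may hold less often.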